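Note to self, for later. Groups, read straight off the drawing `C[C:1](O)=[O:2].N[N:5]=[C:6]=O>>C[C@@:1]1(O)[O:2][C:6](=O)[N:5]1N`: the left-hand molecule is acetic acid, and its carboxyl carbon C1 carries a methyl group, a hydroxyl group and the double bond to O2. The right-hand molecule is an isocyanate: N5 carries an amino group, and C6 sits between N5 and a terminal oxygen, double-bonded to each.

The bonds that change in this step: a carbon-nitrogen bond forms, a carbon-oxygen bond forms, a carbon-nitrogen double bond becomes a single bond and a carbon-oxygen double bond becomes a single bond; the members of its class, steps that start from two molecules, drawn from a public data set and recomputed here, share this pattern. For the class it counts which bonds change and which of them share an atom, nothing else in the molecules; no member has more than 9 non-hydrogen atoms.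

Now the step in labels. C1, the carboxyl carbon, takes N5 as a new partner: C1-N5 forms. O2, the carbonyl oxygen of the acid, takes C6: O2-C6 forms. In the same step C1-O2 drops to a single bond and N5-C6 drops to a single bond. At the saddle point the reacting atoms form a ring of four atoms. New in the product is a ring closed by those two new bonds. C1 now bears the methyl group, the hydroxyl group, O2 and N5, and is drawn as a stereocentre of one configuration; N5 bears the amino group, C1 and C6; C6 bears O2, N5 and its carbonyl oxygen.

One level throughout, B3LYP-D3(BJ)/def2-SVP, gas phase, geometries and harmonic frequencies included; in this class two molecules meet at the saddle point; each barrier is taken from the separated molecules. Vibrations keep half a quantum each even at absolute zero: the zero-point energy; its change on the way to the saddle point goes into the barrier. In electronic energy the barrier is 21.9 kcal/mol, with zero-point energy 23.1 kcal/mol: this step's correction comes to +1.2 kcal/mol. Counted over 46 of the class's steps, the correction has a median of +1.6 kcal/mol; the middle four fifths reach from +0.9 kcal/mol to +2.3 kcal/mol; the step told here lies inside that range. An estimate for a further step of the class: its electronic barrier and 1.6 kcal/mol on top, give or take 0.7 kcal/mol; at least four counted steps in five bear that out. This step's own sum, 23.5 kcal/mol, misses the computed 23.1 kcal/mol by 0.4 kcal/mol: inside the margin.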